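Student: Which number is the barrier of this ring opening, when I keep seeing several for one and the same saddle point?

Tutor: Start with the bonds that have to be made and broken, in the step as drawn: `CCC(=O)[C:1]1=[CH:7][CH:6]=[CH:4][S:5][C:9]1(C)C>>CCC(=O)[C:1](/[CH:7]=[CH:6]\[CH:4]=[S:5])=[C:9](C)C`. C1, C7, C6, C4, S5 and C9 make up the six-membered ring of the reactant. S5-C9 breaks, and no new bond forms between atoms that were apart. S5-C4 rises to a double bond, C9-C1 rises to a double bond, and C7-C6 rises to a double bond. C1-C7 drops to a single bond, and C6-C4 drops to a single bond.

As drawn, from left to right, this step is a six-electron ring opening of a 2H-thiopyran, in which the bond from sulfur to the saturated ring carbon breaks, to an open-chain thiocarbonyl compound with a cis middle double bond.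

So what is open? How high is the saddle point above the reactant? From which minimum is that height counted? How far does the number move with the level of theory, and how far with the medium? Where does the step end?

We need a convention before any number: what follows is electronic energy at ωB97M-V/def2-TZVP on geometries from B3LYP-D3(BJ)/def2-SVP in the gas phase wherever nothing else is named, with each barrier counted from the reactant at its lowest located minimum. On that footing, the step has a barrier of 31.1 kcal/mol in electronic energy above the reactant at its lowest located minimum at ωB97M-V/def2-TZVP//B3LYP-D3(BJ)/def2-SVP in the gas phase.

Now the starting point of the count. The reactant at its lowest located minimum is one zero. The minimum at the reactant end of the path is a starting point of its own. The same saddle point then carries a barrier of 30.6 kcal/mol in electronic energy above the minimum at the reactant end of the path at ωB97M-V/def2-TZVP//B3LYP-D3(BJ)/def2-SVP in the gas phase.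

Next, keep the structures and change the level of theory. With the saddle point and the minima on both sides kept as optimised at B3LYP-D3(BJ)/def2-SVP, the barrier in electronic energy above the reactant at its lowest located minimum in the gas phase comes to 24.3 kcal/mol at B3LYP-D3(BJ)/def2-SVP, 23.4 kcal/mol at B3LYP-D3(BJ)/6-31G(d), 24.3 kcal/mol at B3LYP-D3(BJ)/def2-TZVP, 28.5 kcal/mol at ωB97X-D/6-311+G(d,p) and 31.1 kcal/mol at ωB97M-V/def2-TZVP.

Each of these can be set against the level of the geometry itself. For the first comparison, in electronic energy in the gas phase, the change from B3LYP-D3(BJ)/def2-SVP to B3LYP-D3(BJ)/6-31G(d)//B3LYP-D3(BJ)/def2-SVP moves the barrier, counted from the reactant at its lowest located minimum, by 0.9 kcal/mol, which counts as about the same. For the second, in electronic energy in the gas phase, the change from B3LYP-D3(BJ)/def2-SVP to B3LYP-D3(BJ)/def2-TZVP//B3LYP-D3(BJ)/def2-SVP moves the barrier, counted from the reactant at its lowest located minimum, by 0.0 kcal/mol, which counts as about the same. For the third, in electronic energy in the gas phase, the change from B3LYP-D3(BJ)/def2-SVP to ωB97X-D/6-311+G(d,p)//B3LYP-D3(BJ)/def2-SVP raises the barrier, counted from the reactant at its lowest located minimum, by 4.2 kcal/mol.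

The medium comes last. Here, going from the gas phase to a conductor-like polarizable continuum model of acetonitrile at B3LYP-D3(BJ)/def2-SVP, in electronic energy, moves the barrier, counted from the reactant at its lowest located minimum, by 0.8 kcal/mol, which counts as about the same. Then, going from the gas phase to a conductor-like polarizable continuum model of toluene at B3LYP-D3(BJ)/def2-SVP, in electronic energy, moves the barrier, counted from the reactant at its lowest located minimum, by 0.4 kcal/mol, which counts as about the same. And finally, going from the gas phase to the SMD (solvation model based on density) continuum model of toluene at B3LYP-D3(BJ)/def2-SVP, in electronic energy, moves the barrier, counted from the reactant at its lowest located minimum, by 0.7 kcal/mol, which counts as about the same.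

Where does the step lead, then? The path ends with a 20.9 kcal/mol reaction energy in electronic energy between the minima at the two ends of the path at B3LYP-D3(BJ)/def2-SVP in the gas phase. The step has a 25.4 kcal/mol reaction energy in electronic energy between the minima at the two ends of the path at ωB97M-V/def2-TZVP//B3LYP-D3(BJ)/def2-SVP in the gas phase.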